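`C/[N:6]=[C:4](\c1ccc(C#N)cc1)[O:7][c:9]1ccccc1>>C[N:6]([C:4](c1ccc(C#N)cc1)=[O:7])[c:9]1ccccc1`

`COC(OC)/[C:4](=[N:6]\C)[O:7][c:9]1ccccc1>>COC(OC)[C:4]([N:6](C)[c:9]1ccccc1)=[O:7]`

The two reactions drawn here belong to one class: read from left to right, each is a Chapman rearrangement.

The single change between the two structures is the group on C4. In the 4-cyanophenyl member, C4 carries a benzene ring with a cyano group at the para position, opposite the ring carbon bonded to C4. In the dimethoxymethyl member, C4 carries a carbon bearing one hydrogen and two methoxy groups. Everything else is the same in the two starting materials, and both are phenyl imidates: C4 is double-bonded to N6, which carries a methyl group, and single-bonded to O7, which carries a phenyl ring through its ring carbon C9.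

In both reactions that phenyl ring shifts from oxygen to nitrogen. The C9-N6 bond forms and the C9-O7 bond breaks. O7-C4 rises to a double bond, and C4-N6 drops to a single bond. The changed group stands on neither of the atoms that trade the ring. It sits on C4, next to both N6 and O7, and C4 keeps the same three neighbours from start to finish.

Both products are amides with a methyl group and a phenyl ring on N6. The 4-cyanophenyl member gives a benzamide with the cyano group still on its ring, and the dimethoxymethyl member gives an amide with the two methoxy groups still on the carbon attached to C4.

Each structure is optimised at B3LYP-D3(BJ)/def2-SVP, and the harmonic frequencies are computed on it at the same level; no lower barrier is named where the two lie within 1.0 kcal/mol; the level B3LYP-D3(BJ)/def2-SVP and the gas phase apply to every barrier here; both members' barriers are counted from the reactant at its lowest located minimum; for the free energies every molecule counts as an ideal gas at 1 atm and 298.15 K. In electronic energy the calculation gives 40.5 kcal/mol for the 4-cyanophenyl member and 41.1 kcal/mol for the dimethoxymethyl member; at 0.6 kcal/mol apart the two are too close to call. In free energy one finds a barrier of 39.6 kcal/mol for the 4-cyanophenyl member and of 40.7 kcal/mol for the dimethoxymethyl member; the 4-cyanophenyl member's is the lower by 1.1 kcal/mol. The barriers move by -0.9 kcal/mol for the 4-cyanophenyl member and by -0.4 kcal/mol for the dimethoxymethyl member between electronic energy and free energy; the gap, the dimethoxymethyl member's barrier less the 4-cyanophenyl member's, goes from +0.6 kcal/mol to +1.1 kcal/mol: a move of 0.5 kcal/mol. Across 178 counted pairs of 132 reactions in this class, a single barrier moves by a median of 1.0 kcal/mol, the gap of a pair by a median of 0.5 kcal/mol, signs left aside; eight of ten gaps stay within 0.9 kcal/mol; the order that is called in electronic energy, in 99 pairs, stands in free energy in 79, is turned round in none and is too close to call in 20; this pair is one of those counted. Should a further pair of this class come up, the gap in free energy is usually found within 0.9 kcal/mol of the gap in electronic energy; a single barrier is another matter: its median move, 1.0 kcal/mol, is at least twice the gap's, 0.5 kcal/mol; how true the harmonic treatment is lies outside these numbers. This pair's own move of the gap, 0.5 kcal/mol, lies within the 0.9 kcal/mol that covers eight cases of ten; too close to call in electronic energy, the pair's order is called in free energy: the 4-cyanophenyl member has the lower barrier.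

How often such an estimate holds was counted on some computed cases of the class; for further cases it may hold less often.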